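You start with the bonds to be made and broken in `C[C:5](C(O)[CH2:7]C)=[O:9]>>C[C:5]1([OH:9])C(O)[CH:7]1C`: C7-C5 and O9-H7 have to form, C7-H7 has to break, and C5-O9 drops to a single bond. A class here gathers steps in which the same bonds change; in this step a carbon-carbon bond forms, a hydrogen-oxygen bond forms, a carbon-hydrogen bond breaks and a carbon-oxygen double bond becomes a single bond; its fellow members are steps that start from one molecule, from two public data sets, recomputed here. The sorting looks at the changing bonds and at which of them share an atom, at nothing beyond in the molecule; the members hold up to 10 non-hydrogen atoms.

What is the molecule you begin with? It is an open chain of five carbon atoms, a ketone, and its carbonyl carbon C5 carries O9, a methyl group and the carbon that holds the hydroxyl group. Now look at C7. It is a methylene carbon: it bears H7, a second hydrogen and a methyl group, and its remaining bond goes to that same hydroxyl-bearing carbon. What links C5 and C7, then? The hydroxyl-bearing carbon, the one atom between them; no direct bond joins the two in the reactant. Does O9 carry a hydrogen at the start? It does not: it is bonded to C5 alone. Which atom do C7-H7 and O9-H7 share? H7, the hydrogen that C7 gives up and O9 takes on. At the saddle point, C5, O9, H7 and C7 form a ring of four atoms. What is new in the product? It is a cyclopropane, a three-membered carbon ring. C5 now bears a new hydroxyl group, O9-H7, and its methyl group, and C7 bears its methyl group and one hydrogen.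

Measured from the minimum at the reactant end of the path, the two barriers share one level, B3LYP-D3(BJ)/def2-SVP, which also gave geometries and harmonic frequencies; the gas counts as ideal, 1 atm, 298.15 K; in this class one molecule passes through the saddle point. Three terms lead from the electronic barrier to the free energy of activation: zero-point energy, thermal enthalpy, and minus the temperature times the entropy, each as a change. This step has an electronic barrier of 91.3 kcal/mol; in free energy it stands at 89.2 kcal/mol: a correction of -2.1 kcal/mol. 96 steps of the class are counted: their median correction is -2.3 kcal/mol, and four of five run from -3.3 kcal/mol to -1.1 kcal/mol; this step's correction lies inside that range. Taking 2.3 kcal/mol off the electronic barrier of each of these steps gave the one in free energy to within 1.2 kcal/mol in at least four cases in five: the margin to keep. What the median correction gives here, 89.0 kcal/mol, misses the computed 89.2 kcal/mol by 0.2 kcal/mol: inside the margin.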